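What can be read off before any number is in hand? Start with the drawing of `C/[N+:1]([CH2-:7])=[CH:10]\[C:9](C)=O`: N1 carries a methyl group and is bonded to both carbon ends, C7 and C10. C7 is a bare methylene end, while C10 bears one hydrogen and the acetyl group, whose carbonyl carbon is C9. The other molecule, `N#CC[C:8]#[CH:3]`, is a terminal alkyne: C3 bears a hydrogen and C8 bears the cyanomethyl group.

What has to be settled is which end meets which. Two bonds form on each path. On the substituted carbon at substituted carbon path, drawn as `C/[N+:1]([CH2-:7])=[CH:10]\[C:9](C)=O.N#CC[C:8]#[CH:3]>>C[N:1]1[CH2:7][CH:3]=[C:8](CC#N)[C@H:10]1[C:9](C)=O`, C10-C8 and C7-C3 form, giving `C[C:9](=O)[C@@H:10]1[C:8](CC#N)=[CH:3][CH2:7][N:1]1C`. On the substituted carbon at unsubstituted carbon path, C10-C3 and C7-C8 form, giving `CC(=O)[C@H]1C=C(CC#N)CN1C`.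

What would one guess from the structures alone? The forecaster reasoned that the acetyl group would make C10 the less nucleophilic end and concentrate the highest occupied orbital of the dipole on C7. The forecaster reasoned that the cyano group would polarise the triple bond and leave C3 the more electrophilic carbon. The forecaster argued that joining C7 to C3 would pair the strongest donor with the strongest acceptor. The forecaster judged that this electronic preference would outweigh the penalty for joining two substituted carbons. The forecaster expected that the substituted carbon at substituted carbon path would have the lower barrier.

Here the level is ωB97M-V/def2-TZVP//B3LYP-D3(BJ)/def2-SVP in the gas phase, energies are told in electronic energy and a barrier is measured from the separated molecules, save where something else is named. The blind forecast that the substituted carbon at substituted carbon path would have the lower barrier does not hold: the barrier in electronic energy above the separated molecules at ωB97M-V/def2-TZVP//B3LYP-D3(BJ)/def2-SVP in the gas phase on the substituted carbon at substituted carbon path, 2.6 kcal/mol, and that on the substituted carbon at unsubstituted carbon path, 2.6 kcal/mol, are about the same.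

How wide is the gap between those two barriers once it is stated directly? The barrier in electronic energy above the separated molecules at ωB97M-V/def2-TZVP//B3LYP-D3(BJ)/def2-SVP in the gas phase of the substituted carbon at unsubstituted carbon path and that of the substituted carbon at substituted carbon path lie 0.0 kcal/mol apart, which counts as about the same. The substituted carbon at unsubstituted carbon path and the substituted carbon at substituted carbon path lie too close to name a winner.

Can the transition states themselves be told apart? Both paths pass through an s-cis transition state, with the carbonyl oxygen of the acetyl group on the same side of its bond to C10 as the double bond between C10 and N1. Bond orders are Wiberg bond orders in the IAO basis and charges are IAO charges, at B3LYP-D3(BJ)/def2-SVP.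

How far have the new bonds come? Take them one path at a time: C10-C8 has made 20% of its change in bond order at the transition state of the substituted carbon at substituted carbon path, and C7-C3 has made 28% of its change in bond order. The rival path has its own pair: C10-C3 has made 22% of its change in bond order at the transition state of the substituted carbon at unsubstituted carbon path, and C7-C8 has made 26% of its change in bond order. C7-C8 and C10-C3 are about equally far along at the transition state of the substituted carbon at unsubstituted carbon path. The transition state is early in both paths.

Do the atoms of the dipole carry different charges on the two paths? The charge on C10 at the transition state of the substituted carbon at substituted carbon path, -0.19 e, and that at the transition state of the substituted carbon at unsubstituted carbon path, -0.17 e, are about the same. At the methylene end, the charge on C7 at the transition state of the substituted carbon at substituted carbon path, -0.20 e, is more positive than that at the transition state of the substituted carbon at unsubstituted carbon path, -0.23 e. The alkyne carbons come next, with C8 with a charge of -0.06 e at the transition state of the substituted carbon at substituted carbon path and C3 with a charge of -0.24 e. The rival path has C8 with a charge of -0.08 e at the transition state of the substituted carbon at unsubstituted carbon path and C3 with a charge of -0.23 e.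

What about the two products, relative to the separate molecules? The reaction energy in electronic energy between the separate, relaxed molecules of the two sides at ωB97M-V/def2-TZVP//B3LYP-D3(BJ)/def2-SVP in the gas phase on the substituted carbon at substituted carbon path, -79.7 kcal/mol, is lower than that on the substituted carbon at unsubstituted carbon path, -78.2 kcal/mol.

One check remains: what does the method used for the geometries say of the two barriers? The barrier in electronic energy above the separated molecules at B3LYP-D3(BJ)/def2-SVP in the gas phase on the substituted carbon at substituted carbon path, -0.7 kcal/mol, and that on the substituted carbon at unsubstituted carbon path, -0.2 kcal/mol, are about the same.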